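Notes to self on the fragmentation of `C=C(O)N/C(C)=C/C`. What the forecaster could see: the drawn structures, the list of bonds that change, the level and the medium. What it could not see: any number from the calculation.

The structures first. The labelled reaction is `C/[CH:5]=[C:6](\C)[NH:3][C:2](O)=[CH2:8]>>C[C:5]#[C:6]C.[H]/[N:3]=[C:2](\O)[CH3:8]`. H5 starts on the vinylic carbon C5 and ends on the methylene carbon C8. C8-H5 forms, H5-C5 breaks, N3-C6 breaks. One molecule becomes two, `C[C:5]#[C:6]C` and `[H]/[N:3]=[C:2](/[CH3:8])O`. The reacting atoms C8, C2, N3, C6, C5 and H5 make a ring of six atoms at the saddle point.

Now the forecast. The forecaster pictured a single cyclic event in which the hydrogen would cross while the carbon-nitrogen bond gives way. The forecaster reasoned that the vinylic carbon-hydrogen bond should be strong and costly to break. It reasoned that the hydrogen would travel between two trigonal carbons, and that this should add to the cost. The forecaster thought that making a triple bond would force the methyl groups on C5 and C6 toward collinearity, which should push the barrier up again. On the helping side, the forecaster argued that the hydroxyl group on C2 would stabilise the developing carbon-nitrogen double bond. The forecaster judged that the nitrogen would be a reasonable leaving partner. The forecaster assumed the products would lie above the reactant, and it inferred that the saddle point would come late. At that point it expected the carbon-nitrogen bond to be stretched substantially and the hydrogen to be around midway or beyond.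

On to the calculation, geometry before energy. At the start the optimised structure has H5-C5 at 1.09 Å at the reactant end of the path and N3-C6 at 1.40 Å. At the saddle point I find H5-C5 at 1.49 Å at the transition state. The forecast of 1.38 Å for H5-C5 came out 0.11 Å too short, which counts as a hit. On the other side of the moving hydrogen there is C8-H5 at 1.30 Å. The heavy-atom bond comes next, with N3-C6 at 1.98 Å. For this distance, the forecast of 1.95 Å for N3-C6 came out 0.03 Å too short, which counts as a hit.

The saddle point carries a single imaginary frequency of 1030i cm-1. In that mode H5-C5 makes up 55% of the stretching of the three forming and breaking bonds in the imaginary mode, and C8-H5 makes up 43% of the stretching of the three forming and breaking bonds in the imaginary mode. By the same count, N3-C6 makes up 2% of the stretching of the three forming and breaking bonds in the imaginary mode.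

A convention before the bond orders: by bond order is meant the Wiberg bond order in the IAO basis, by charge the IAO charge, at B3LYP-D3(BJ)/def2-SVP. The breaking bonds show H5-C5 with a bond order of 0.35 at the transition state and N3-C6 with a bond order of 0.43, and the new bond is C8-H5 with a bond order of 0.56. Around the rest of the ring stand C6-C5 with a bond order of 2.28, C2-N3 with a bond order of 1.53 and C8-C2 with a bond order of 1.22. Counted as progress, on average the three forming and breaking bonds stand at 61% of their change in bond order. Bond by bond, C8-H5, H5-C5 and N3-C6 are about equally far along at the transition state, and the calculation assigns a synchronicity of 0.98 at the transition state. About the path itself, the path has a single stage. Where the saddle point sits on it: the blind forecast that the transition state would be late holds: the saddle point is late.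

Energies last. Convention: the level is ωB97M-V/def2-TZVP//B3LYP-D3(BJ)/def2-SVP in the gas phase and the energies are given in electronic energy, unless something else is named; a barrier is counted from the minimum at the reactant end of the path. From end to end the step has a 16.1 kcal/mol reaction energy in electronic energy between the minima at the two ends of the path at ωB97M-V/def2-TZVP//B3LYP-D3(BJ)/def2-SVP in the gas phase. The climb is a barrier in electronic energy above the minimum at the reactant end of the path at ωB97M-V/def2-TZVP//B3LYP-D3(BJ)/def2-SVP in the gas phase that comes to 62.5 kcal/mol. Against that number, the blind forecast of 47.0 kcal/mol for the barrier in electronic energy above the minimum at the reactant end of the path at ωB97M-V/def2-TZVP//B3LYP-D3(BJ)/def2-SVP in the gas phase came out 15.5 kcal/mol too low.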